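`N[O:3][CH2:4][CH:9](N)[NH:1]N`

Begin with the ring: at the saddle point the reacting atoms N1, C4, O3 and C9 form a ring of four atoms. The reaction as drawn is `N[O:3][CH2:4][CH:9](N)[NH:1]N>>N[O:3][CH:9](N)[CH2:4][NH:1]N`. A carbon-nitrogen bond forms, a carbon-oxygen bond forms, a carbon-nitrogen bond breaks and a carbon-oxygen bond breaks: this step and the other members of its class, steps that start from one molecule, taken from two public data sets and computed anew, share this pattern of bonds. In the steps of one class the same bonds change and the same ones share an atom; the members have at most 9 non-hydrogen atoms. What is the starting molecule? It is an open chain of two carbons, one oxygen and four nitrogens, and you can read it from the left of the labelled structure. An amino group sits on O3, and O3 is bonded to C4. C4 is a methylene carbon, bonded in turn to C9. C9 bears one hydrogen, an amino group and N1. N1 bears one hydrogen and an amino group of its own. Every bond in the drawing is a single bond, and you will find no formal charge on any atom. Which bonds are lost? C4-O3 breaks and C9-N1 breaks. What is new in the product? C4-N1 forms, so the methylene carbon C4 bears N1. C9-O3 forms, so C9 bears O3 beside its amino group and its hydrogen. The two barriers told here count from the minimum at the reactant end of the path; in this class one molecule passes through the saddle point; all at B3LYP-D3(BJ)/def2-SVP in the gas phase, the geometries and harmonic frequencies too. At absolute zero the vibrations still hold energy, the zero-point energy; its change up to the saddle point corrects the electronic barrier. A correction of -4.0 kcal/mol leads from this step's barrier of 70.4 kcal/mol in electronic energy to 66.4 kcal/mol with zero-point energy. -4.0 kcal/mol is the median correction over 104 of the class's steps, and -4.6 kcal/mol to -2.8 kcal/mol holds four in five of them; the step told here lies inside that range. With only the electronic barrier of a further step in hand: take off 4.0 kcal/mol, keep 1.2 kcal/mol as margin; at least four of five counted steps lay inside. Here: 70.4 kcal/mol less 4.0 kcal/mol leaves 66.4 kcal/mol, against 66.4 kcal/mol computed: 0.0 kcal/mol apart, inside the margin.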